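Student: I have an aryl azide and an alkene in a ring with two carbonyl groups; where on the path does their reaction reach its top, and how high is that top?

Tutor: Let us begin with the ring of five reacting atoms, which you can trace in `Fc1ccc([N:9]=[N+:1]=[N-:3])cc1.O=C1NC(=O)[CH:8]=[CH:7]1>>O=C1NC(=O)[C@H:8]2[N:3]=[N:1][N:9](c3ccc(F)cc3)[C@@H:7]12`. It runs N9, N1, N3 along the azide chain, then C8 and C7 of the alkene, and back to N9. The step drawn here, read from left to right, is a 1,3-dipolar cycloaddition of an azide to an alkene.

Now read the drawing atom by atom. N9 carries the benzene ring with the fluorine on it. N1 stands in the middle of the chain, and N3 stands at its free end. C7 and C8 each carry one hydrogen, and each is joined to a carbonyl carbon of their ring. Two bonds form, N9-C7 and N3-C8, and the five atoms close into a new ring. That new ring shares C7 and C8 with the ring that holds the carbonyl groups. The double bond C7-C8 drops to a single bond, and N9-N1 drops to a single bond. N3-N1 is drawn as a double bond on both sides of the arrow.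

Two conventions come next, for all that you will read below. For the energies, the level is B3LYP-D3(BJ)/def2-SVP in the gas phase, the energies are given in electronic energy and a barrier is counted from the complex of the two partners, unless something else is named. For the bonds, by bond order is meant the Wiberg bond order in the IAO basis. The path runs in one stage.

Where does the transition state lie? The transition state lies at 48% of the stretch of the path in which the bonds change. Take N9-C7 and N3-C8, the two bonds to look at there. The point at 48% of the stretch of the path in which the bonds change has an electronic energy at B3LYP-D3(BJ)/def2-SVP in the gas phase of 18.4 kcal/mol above the complex of the two partners, with 2.10 Å for N9-C7 (bond order 0.35), 2.08 Å for N3-C8 (0.39).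

And how high is the barrier? The step has a barrier that comes to 18.4 kcal/mol above the complex of the two partners, in electronic energy at B3LYP-D3(BJ)/def2-SVP in the gas phase. Beside it stands a barrier that comes to 22.5 kcal/mol above the complex of the two partners, in electronic energy at ωB97M-V/def2-TZVP//B3LYP-D3(BJ)/def2-SVP in the gas phase.

How far have the bond changes come at the transition state? Judged by how far the bond changes have come at the transition state, 38% on average (under 40% early, over 60% late), the transition state is early; the per cent of the stretch says where it lies on the way, which is another measure.

Now look at N9-C7 and N3-C8 once more, on the other side of the transition state. The point at 97% of the stretch of the path in which the bonds change has an electronic energy at B3LYP-D3(BJ)/def2-SVP in the gas phase of 8.7 kcal/mol below the complex of the two partners, with 1.57 Å for N9-C7 (bond order 0.89), 1.55 Å for N3-C8 (0.93). From the point at 97% of that stretch the energy has 9.4 kcal/mol yet to fall to the minimum at the product end of the path. The whole step has a -18.1 kcal/mol reaction energy between the minima at the two ends of the path, in electronic energy at B3LYP-D3(BJ)/def2-SVP in the gas phase.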